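`[CH:9]#[N+:5][CH2-:8].N#CC[CH:3]=[CH2:4]>>N#CC[C@@H:3]1[CH2:8][N:5]=[CH:9][CH2:4]1`

`[CH:9]#[N+:5][CH2-:8].C1CC1[CH:3]=[CH2:4]>>C1CC1[C@@H:3]1[CH2:8][N:5]=[CH:9][CH2:4]1`

One class holds both reactions shown: taken from left to right as drawn, either one is a 1,3-dipolar cycloaddition of a nitrile ylide to an alkene.

The cyanomethyl member and the cyclopropyl member share one left-hand molecule, the ylide with C9 at its methine end, N5 at its centre and C8 at its methylene end. The other left-hand molecule in each member is a monosubstituted alkene, with C4 as its methylene end and C3 as the carbon that bears the substituent. The right-hand side of each member is one molecule with a five-membered ring, made up of C3, C8, N5, C9 and C4. The two bonds that the right-hand side has and the left-hand side has not are C9-C4 and C8-C3. C4-C3 drops to a single bond, and the carbon-nitrogen triple bond of the ylide stands as a double bond in the ring. The changed group is the cyanomethyl group in one member and the cyclopropyl group in the other. On both sides it sits on C3, an atom whose bonds change.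

The structures of reactants and products were optimised once, at B3LYP-D3(BJ)/def2-SVP, and both levels use them; two reaction energies within 1.0 kcal/mol of each other are too close to call; otherwise the more negative one is named as the lower; the reaction energies compared are electronic ones, for the gas phase; for both members the reaction energy is taken between the separate, relaxed molecules of the two sides, right-hand side less left-hand side. The cyanomethyl member has a reaction energy of -65.6 kcal/mol at B3LYP/def2-SVP, the cyclopropyl member one of -63.5 kcal/mol; the cyanomethyl member's reaction energy is the lower of the two, by 2.1 kcal/mol. The cyanomethyl member's reaction energy at B3LYP-D3(BJ)/def2-SVP amounts to -71.3 kcal/mol, the cyclopropyl member's to -69.3 kcal/mol: a difference of 2.0 kcal/mol, and the cyanomethyl member lies lower. Run the cyclopropyl member's reaction forwards and the cyanomethyl member's backwards, on paper: the energy of that exchange is the cyclopropyl member's reaction energy less the cyanomethyl member's. The cyanomethyl member's reaction energy shifts by -5.7 kcal/mol between B3LYP/def2-SVP and B3LYP-D3(BJ)/def2-SVP; the cyclopropyl member's shifts by -5.8 kcal/mol; that takes the difference from +2.1 kcal/mol to +2.0 kcal/mol: a change of 0.1 kcal/mol. In this class, where 328 pairs of 315 reactions are counted, one reaction energy shifts by 7.4 kcal/mol and a pair's difference by 0.7 kcal/mol (median sizes); in eight pairs out of ten the difference changes by 1.3 kcal/mol at most; ranking is possible at B3LYP/def2-SVP for 192 pairs: at B3LYP-D3(BJ)/def2-SVP the ranking comes out the same in 170, opposite in 2, too close to call in 20; this pair is one of the pairs counted for the class. On a further pair from this class, take the difference as it stands at B3LYP/def2-SVP and use that value at B3LYP-D3(BJ)/def2-SVP: eight pairs out of ten stay within 1.3 kcal/mol; the ranking is kept in 170 of 192 ranked pairs; one reaction energy alone shifts by 7.4 kcal/mol in the median, at least double the 0.7 kcal/mol of a difference; the counts compare one setting with the other and give no verdict on either level. The rule, applied to this pair, misses by 0.1 kcal/mol, within the 1.3 kcal/mol allowed; the ranking is the same both times: the cyanomethyl member lies lower at B3LYP/def2-SVP and at B3LYP-D3(BJ)/def2-SVP.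

How often such an estimate holds was counted on some computed cases of the class; for further cases it may hold less often.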